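Look at the reacting atoms as drawn, and at what sits on them: `[CH:1]#[N+:6][CH2-:9].CC(=O)N(C)[C:7](C)=[CH2:8]>>CC(=O)N(C)[C@@:7]1(C)[CH2:9][N:6]=[CH:1][CH2:8]1`. As drawn, from left to right, this step is a 1,3-dipolar cycloaddition of a nitrile ylide to an alkene.

What do you have on the left? One molecule is a chain of three heavy atoms: C1, N6 and C9. C1 is the end that carries a single hydrogen, and a triple bond joins it to N6. N6 bears the formal positive charge and has a single bond to C9. C9 is a methylene end with the formal negative charge. These three atoms carry no other group.

Now the alkene. Its double bond joins C7 and C8. C8 is a bare methylene end with two hydrogens. C7 has no hydrogen: it bears a methyl group and an amide nitrogen, and that nitrogen in turn carries a methyl group and an acetyl group. So every substituent of the alkene stands on one carbon, C7.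

Which bonds change? Read the labels across the arrow. C1-C8 forms, and this new bond links the hydrogen-bearing end of the ylide to the methylene end of the alkene. C9-C7 forms as well, and it links the methylene end of the ylide to the substituted carbon. C8-C7 drops to a single bond.

What is new on the right? A five-membered ring of C7, C9, N6, C1 and C8, with no formal charge on N6 or C9. N6 has a double bond to C1, which still bears its hydrogen. C7 is now a stereocentre with four different neighbours: the methyl group, the amide nitrogen, C8 and C9.

In this class two molecules meet at the saddle point; level, geometries and harmonic frequencies: B3LYP-D3(BJ)/def2-SVP, gas phase; both barriers count from the separated molecules. Vibrations keep half a quantum each even at absolute zero: the zero-point energy; its change on the way to the saddle point goes into the barrier. A correction of +1.9 kcal/mol leads from 7.8 kcal/mol in electronic energy to 9.7 kcal/mol with zero-point energy. Four in five of 104 counted reactions of the class show a correction from +1.0 kcal/mol to +1.6 kcal/mol, median +1.4 kcal/mol. What to try on a further reaction of the class: add 1.4 kcal/mol, allow a margin of 0.4 kcal/mol; at least four cases in five stayed inside that. Here: 9.2 kcal/mol by the sum, 9.7 kcal/mol by the calculation: 0.5 kcal/mol apart, outside the margin.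

How often such an estimate holds was counted on some computed cases of the class; for further cases it may hold less often.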